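The groups around the reacting atoms can be read straight off the drawing: `C[C:5]#[N+:7][CH-:2][C:9](CC#N)=[C:3](C)[CH3:8]>>C/[CH:5]=[N:7]/[CH:2]=[C:9](/CC#N)[C:3](C)=[CH2:8]`. As drawn, from left to right, this step is a [1,6] shift of hydrogen from a methyl group, cis to the dipole on the far carbon of the vinyl group, to the nitrile carbon of a C-vinyl nitrile ylide, giving a 2-azatriene. In the reactant, C5 carries a methyl group and a triple bond to N7, and N7 bears the positive charge. N7 is joined to C2, a carbon with one hydrogen and the negative charge. C2 is attached to C9, which carries a cyanomethyl group and a double bond to C3. C3 carries two methyl groups, and one of them is C8, which holds H8, the migrating hydrogen. Counted along the chain, the atoms from the donor carbon to the receiving carbon are C8, C3, C9, C2, N7 and C5. H8-C8 breaks and H8-C5 forms. C8-C3 rises to a double bond, C9-C2 rises to a double bond, and C3-C9 drops to a single bond. The product carries no formal charges: C5 now bears the former H8 beside its methyl group and has a double bond to N7, and C8 is a methylene end. On geometries from B3LYP-D3(BJ)/def2-SVP throughout: electronic energies in the gas phase, with barriers from the reactant at its lowest located minimum. This step's barrier is 13.1 kcal/mol at B3LYP-D3(BJ)/def2-SVP and 14.0 kcal/mol at B3LYP-D3(BJ)/def2-TZVP: it moves by +0.9 kcal/mol. Among the 166 steps of its class computed alike the median move is +1.4 kcal/mol; between +1.1 kcal/mol and +1.7 kcal/mol lie eight of ten: this step lies under the lower end of that span. For a next step of this class computed alike, add the class's median to its barrier at B3LYP-D3(BJ)/def2-SVP and allow 0.3 kcal/mol either way for the barrier at B3LYP-D3(BJ)/def2-TZVP: of the steps counted, eight of ten or more bear that out. Left as it stands, this step's 13.1 kcal/mol at B3LYP-D3(BJ)/def2-SVP lies 0.9 kcal/mol from its barrier at B3LYP-D3(BJ)/def2-TZVP; the sum with the median is 14.5 kcal/mol, 0.5 kcal/mol the distance left: outside the allowance. The 166 steps counted do not include this step.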